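`CC(C)[C:5]1=[C:3](C)[CH2:1][CH:11]=[CH:8][CH2:6]1`

H6-H1 to make, H6-C6 and C1-H1 to break: those are the bonds that the drawn reaction asks for, `CC(C)[C:5]1=[C:3](C)[CH2:1][CH:11]=[CH:8][CH2:6]1>>CC(C)[c:5]1[c:3](C)[cH:1][cH:11][cH:8][cH:6]1.[H][H]`. The step drawn here, read from left to right, is a loss of dihydrogen from a cyclohexa-1,4-diene to an arene.

What is the reactant? It is a six-membered carbon ring with two double bonds, C5-C3 and C11-C8, and two methylene carbons, C1 and C6. C1 stands between C3 and C11, and C6 between C5 and C8.

What sits at the reacting atoms? C1 and C6 each carry two hydrogens and no other group: H1 and one more on C1, H6 and one more on C6. The neighbour C3 bears a methyl group, and the neighbour C5 bears an isopropyl group.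

What are the products? H6 and H1 make up the dihydrogen. The other product is the arene, a benzene ring with one hydrogen each on C1 and C6. Its six ring bonds are alike as drawn: C5-C3 and C11-C8, drawn double in the diene, and C3-C1, C1-C11, C6-C5 and C6-C8, drawn single there.

The zero of every barrier is the reactant at its lowest located minimum; all barriers rest on electronic energies from B3LYP-D3(BJ)/def2-SVP; no structure was relaxed in a solvent model: each such model acts on the gas-phase geometries as they are. This step has a barrier of 44.8 kcal/mol in the gas phase and one of 44.3 kcal/mol in a conductor-like polarizable continuum model of acetonitrile, and the shift is -0.5 kcal/mol. Among the steps counted for the class, 117 in all, the shifts centre on a median of -0.3 kcal/mol, with eight of ten inside -0.5 kcal/mol to -0.1 kcal/mol; this step, itself counted, lies at the lower edge of that span. Turning to a further step of this class, take 0.3 kcal/mol off the value in the gas phase, and the result estimates that step's barrier in the conductor-like model of acetonitrile; the margin that goes with the estimate is 0.2 kcal/mol (so far does the span reach from its median); the margin speaks of the shift alone and leaves open whether the continuum model is right; more than half of the median shift is margin here (0.2 kcal/mol of 0.3 kcal/mol): the direction carries to a further step, the size much less so. With this step's own numbers the rule reads 44.8 kcal/mol less 0.3 kcal/mol, or 44.5 kcal/mol; computed in the conductor-like model of acetonitrile, the barrier is 44.3 kcal/mol; the gap, 0.2 kcal/mol, lies inside the margin; had nothing been taken off, 0.5 kcal/mol would lie between the two.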